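As drawn in `COC(=O)O[C@H]1C[C@@H:5]2[CH:4]=[C:8](C(=O)OC)[C@H:6]1[O:3][C:2]2=O>>COC(=O)O[C@H]1C[CH:5]=[CH:4][C:8](C(=O)OC)=[CH:6]1.O=[C:2]=[O:3]`, a methyl ester group sits on C8, the alkene carbon bonded to C6, and C4, at the other end of that double bond, carries a hydrogen. C6 bears a hydrogen and the oxygen O3, and its neighbouring ring carbon carries a methyl carbonate group through oxygen. C5 bears a hydrogen and the carbonyl carbon C2, and its neighbour on the side away from C4 is a methylene carbon, which links it to the carbonate-bearing carbon. The reactant holds a six-membered carbon ring with one double bond. A lactone link runs across this ring: C2 is bonded to C5, to O3 and to a carbonyl oxygen, and O3 is bonded to C6. In the reaction, C5-C2 breaks and C6-O3 breaks. The link departs as carbon dioxide, in which O3-C2 rises to a double bond. In the same step, C4-C8 drops to a single bond in the ring, C5-C4 rises to a double bond and C8-C6 rises to a double bond. The new ring is a diene, and C5 and C6 are now alkene carbons, each bearing one hydrogen.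

The numbers of 57 reactions of our own computing, each, as drawn, a retro-Diels-Alder loss of carbon dioxide from the bicyclic adduct of a 2-pyrone and an alkene, stand together on a card (a summary in numbers, counted over reactions of one class) of this reaction's class; without exception they start from the adduct of 2-pyrone, methyl 2-pyrone-3-carboxylate or methyl 2-pyrone-5-carboxylate, and a monosubstituted alkene. The setting: electronic energy, ωB97M-V/def2-TZVP//B3LYP-D3(BJ)/def2-SVP, the gas phase; a barrier is measured from the minimum at the reactant end of the path. Eight of ten barriers of the card lie between 35.9 kcal/mol and 39.8 kcal/mol; the median is 38.5 kcal/mol. Tried on its own members, each left out in turn, the median of the others misses the calculated barrier by 1.1 kcal/mol on the mean; 81% of these estimates lie within two kcal/mol. Without this reaction in the count the card's median, its estimate, is 38.4 kcal/mol. Computed, this reaction's barrier comes to 39.4 kcal/mol. Against the card's middle eight tenths this barrier lies inside the span. The estimate missed by 1.0 kcal/mol, too low; that is about as large as the card's mean error of 1.1 kcal/mol. At the saddle point, C5-C2 measures 1.79 Å to 1.84 Å in eight of ten of the card's reactions, 1.83 Å by the card's estimate and 1.86 Å in the calculation; C6-O3 measures 2.12 Å to 2.19 Å in eight of ten of the card's reactions, 2.14 Å by the card's estimate and 2.10 Å in the calculation.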